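Look at what sits on the reacting atoms in `CC(=O)[C:4]#[N+:7][O-:3].CN(C)/[CH:5]=[CH:9]/C#N>>CC(=O)[C:4]1=[N:7][O:3][C@@H:5](N(C)C)[C@@H:9]1C#N`. As drawn, from left to right, this step is a 1,3-dipolar cycloaddition of a nitrile oxide to an alkene.

The nitrile oxide is `CC(=O)[C:4]#[N+:7][O-:3]`. Its reacting atoms form a chain of three: C4, N7 and O3. C4 is triple-bonded to N7 and carries an acetyl group, so a ketone carbon stands directly next to C4, and C4 has no hydrogen. N7 bears a formal plus charge and O3 a formal minus charge, and O3 is bonded to N7 alone.

The alkene is `CN(C)/[CH:5]=[CH:9]/C#N`. C5 carries a dimethylamino group and one hydrogen; C9 carries a cyano group and one hydrogen. These two groups are drawn trans across the C5-C9 double bond.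

As drawn, two bonds form: C4-C9 and O3-C5. The oxygen end of the nitrile oxide thus goes to the carbon with the dimethylamino group, and the carbon with the acetyl group goes to the carbon with the cyano group. In the same step, C9-C5 drops to a single bond and C4-N7 goes from a triple bond to a double bond. At the saddle point the reacting atoms form a ring of five atoms.

The product holds a new five-membered ring and has no formal charges. In it, C4 bears the acetyl group and a double bond to N7, while C5 and C9 keep their groups and their hydrogens and are drawn as stereocentres.

Gas phase, electronic energies, barriers from the complex of the two partners; the geometries come from B3LYP-D3(BJ)/def2-SVP. Counted from the separated molecules this step's barrier at B3LYP-D3(BJ)/def2-SVP is 1.6 kcal/mol: the two first bind to a complex 11.8 kcal/mol below them, and it is from that complex that the climb to the saddle point starts; so the barriers here count from it. Keep basis-set superposition in mind: with a double-zeta basis, partners that sit close use each other's basis functions, so the complex and the saddle point both come out a few kcal/mol too low relative to the separated molecules. This step's barrier reads 13.4 kcal/mol at B3LYP-D3(BJ)/def2-SVP and 15.3 kcal/mol at ωB97M-V/def2-TZVP, a move by +1.9 kcal/mol. Its class, 1,474 steps computed alike, has a median of +2.7 kcal/mol for that change, with eight of ten from +1.7 kcal/mol to +3.5 kcal/mol: this step lies inside that span. The barrier at B3LYP-D3(BJ)/def2-SVP with the class's median added came within 1.0 kcal/mol of the barrier at ωB97M-V/def2-TZVP in eight of ten or more of these steps: allow for as much on a next step of the class. For this step the sum is 16.1 kcal/mol and the barrier at ωB97M-V/def2-TZVP 15.3 kcal/mol: 0.8 kcal/mol apart, within the allowance; without the median added the miss is 1.9 kcal/mol; this step is one of the 1,474 steps counted.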